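In `CC(=O)N(C)[c:1]1nc[cH:3][n:4][n:9]1.c1coc([C:5]#[CH:2])n1>>CC(=O)N(C)[c:1]1nc[cH:3][c:5](-c2ncco2)[cH:2]1.[N:4]#[N:9]`, the bonds C1-C2 and C3-C5 have to be made, and the bonds C1-N9 and N4-C3 have to be broken. The step drawn here, read from left to right, is a Diels-Alder reaction of a triazine or pyridazine with an alkyne in which dinitrogen leaves in the same kinetic step. From the saddle point the path followed at this level leads down to the aromatic ring and dinitrogen and passes the bicyclic adduct's geometry without stopping at a minimum. The left side holds two molecules. The triazine `CC(=O)N(C)c1nccnn1` is a six-membered ring with three nitrogen atoms: N4 and N9 are bonded to each other, and the third, unlabelled, is bonded to C1. C1 and C3 stand para to each other in this ring, with N9 and N4 on one of the two paths between them. C1 bears a nitrogen substituent that carries a methyl group and an acetyl group, and C3 bears a hydrogen. The alkyne `[CH:2]#[C:5]c1ncco1` has its triple bond between C2 and C5: C2 is the terminal carbon, with one hydrogen, and C5 carries an oxazole ring through the ring carbon that lies between the oxygen and the nitrogen of that ring. The right side also holds two molecules. The pyridine `CC(=O)N(C)[c:1]1[cH:2][c:5](-c2ncco2)[cH:3]cn1` is a six-membered ring with one nitrogen atom, and C1, C2, C5 and C3 stand in it in that sequence. C2-C5 is a ring bond of this molecule. C5, with its oxazole, lies para to the ring nitrogen, and C2, with its hydrogen, lies between the two substituted carbons. The second product is dinitrogen, `[N:4]#[N:9]`, made up of N4 and N9, which share a triple bond. Everything here is at B3LYP-D3(BJ)/def2-SVP in the gas phase, the geometries and harmonic frequencies too; for both reaction energies the reactant side's energy is taken off the product side's: a difference between the separate, relaxed molecules of the two sides; the class is one in which two molecules become two others; free energies are for ideal gases at 298.15 K, each species at 1 atm. This step's reaction energy: -101.8 kcal/mol in electronic energy, -97.7 kcal/mol in free energy; the correction is +4.1 kcal/mol. Zero-point energy and thermal enthalpy give +1.5 kcal/mol of the correction, the entropy term +2.6 kcal/mol. Whatever the class, over 2,071 computed steps in which two molecules become two others, the largest with 23 non-hydrogen atoms, the middle one of the corrections is +1.9 kcal/mol; four in five stay between +0.1 kcal/mol and +3.7 kcal/mol; so a step of no known class is estimated by its electronic reaction energy plus 1.9 kcal/mol, with 1.8 kcal/mol as the margin. A step run backwards has the opposite correction, though, so that estimate holds only for steps like those counted. Set apart as this class, 156 counted steps show a median correction of +3.9 kcal/mol, with +2.1 kcal/mol to +4.9 kcal/mol for four in five; this step lies inside that range. The class's rule gives a further step's reaction energy in free energy as its electronic reaction energy plus 3.9 kcal/mol, give or take 1.8 kcal/mol, that range's farthest reach from its median; such a margin covers the correction alone and says nothing of how accurate either reaction energy is. Here the rule by the count of molecules yields -99.9 kcal/mol and the calculation -97.7 kcal/mol: a gap of 2.2 kcal/mol, outside that rule's margin of 1.8 kcal/mol. By the class's rule the estimate is -101.8 kcal/mol plus 3.9 kcal/mol, or -97.9 kcal/mol: a gap of 0.2 kcal/mol to the computed -97.7 kcal/mol, inside that rule's margin of 1.8 kcal/mol; on this step the class's rule is the closer of the two.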